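Notes to self, reading off the drawing: `[CH:5]#[N+:2][CH2-:7].CCS[CH:8]=[CH2:6]>>CCS[C@H:8]1[CH:5]=[N:2][CH2:7][CH2:6]1`. The step drawn here, read from left to right, is a 1,3-dipolar cycloaddition of a nitrile ylide to an alkene.

In `[CH:5]#[N+:2][CH2-:7]` the chain runs C5, N2, C7: C5 carries one hydrogen and a triple bond to N2, N2 carries the formal positive charge, and C7 is a methylene end with the formal negative charge. In `[CH2:6]=[CH:8]SCC` the ethylthio group sits on C8 through sulfur, C8 carries one hydrogen, and C6 is the terminal methylene of the alkene. C5-C8 forms at the sulfur-bearing carbon, and C7-C6 forms between the two methylene ends. C8-C6 drops to a single bond. In `CCS[C@H:8]1[CH:5]=[N:2][CH2:7][CH2:6]1` the triple bond from the ylide stands as a carbon-nitrogen double bond, the formal charges are gone, and a five-membered ring holds C8, C5, N2, C7 and C6. C8 is a stereocentre as drawn, with sulfur, hydrogen, C5 and C6 on it.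

Every barrier here is an electronic energy at B3LYP-D3(BJ)/def2-SVP; as its zero a barrier has the separated molecules; no structure was relaxed in a solvent model: each such model acts on the gas-phase geometries as they are. In the gas phase this step's barrier is 4.4 kcal/mol; in a conductor-like polarizable continuum model of toluene it is 5.5 kcal/mol: the change of medium shifts the barrier by +1.1 kcal/mol. Taking the 166 counted steps of the class together, the shifts centre on a median of +1.0 kcal/mol, with eight of ten inside +0.5 kcal/mol to +1.5 kcal/mol; this step belongs to those counted and lies within that span. For a further step that belongs to this class, the barrier in the conductor-like model of toluene is estimated as the one in the gas phase plus 1.0 kcal/mol, in most cases within 0.5 kcal/mol, the farthest that the span runs from its median; that margin is on the change of medium alone. This step's barrier by the rule is 4.4 kcal/mol plus 1.0 kcal/mol, which is 5.4 kcal/mol, while the conductor-like model of toluene gives 5.5 kcal/mol, and that leaves 0.1 kcal/mol, inside the margin; had nothing been added, 1.1 kcal/mol would lie between the two.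

How often such an estimate holds was counted on some computed cases of the class; for further cases it may hold less often.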